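How high is the barrier for `CC(C)(C)[N+:7](=[CH2:4])[O-:6].C[Se][CH:3]=[CH2:2]>>C[Se][C@H:3]1[CH2:4][N:7](C(C)(C)C)[O:6][CH2:2]1`, and how far does that number differ from one level of theory to the next?

Let us start with the bonds. Two bonds have to be made, C4-C3 and O6-C2, and none is drawn as broken outright. C4-N7 drops to a single bond, and C3-C2 drops to a single bond. Look at where these atoms sit. In `[CH2:4]=[N+:7]([O-:6])C(C)(C)C`, N7 carries the tert-butyl group and a positive formal charge, C4 is the methylene end, and O6 carries the negative formal charge. In `[CH2:2]=[CH:3][Se]C`, C3 carries the methylseleno group and C2 is the methylene end. The product `C[Se][C@@H:3]1[CH2:2][O:6][N:7](C(C)(C)C)[CH2:4]1` therefore has a ring of five atoms, running C3, C4, N7, O6, C2, with the methylseleno group still on C3.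

The step drawn here, read from left to right, is a 1,3-dipolar cycloaddition of a nitrone to an alkene.

The saddle point and the minima on both sides were optimised at B3LYP-D3(BJ)/def2-SVP. At that saddle point the reacting atoms form a ring of five atoms, and the shape is exo. Every other level here is a single point on those optimised geometries. Two questions are open. How high does the saddle point stand above the two molecules, and how much does each level change that number?

Unless something else is named, barriers are counted from the separated molecules and given in electronic energy, in the gas phase, at B3LYP-D3(BJ)/def2-SVP. For the climb to the saddle point, the calculation gives a barrier of 11.0 kcal/mol above the separated molecules, in electronic energy at B3LYP-D3(BJ)/def2-SVP in the gas phase. Between the two sides of the equation stands a reaction energy that comes to -27.0 kcal/mol between the separate, relaxed molecules of the two sides, in electronic energy at B3LYP-D3(BJ)/def2-SVP in the gas phase.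

Now take the other basis sets, one after another. The single point at B3LYP-D3(BJ)/6-31G(d) puts the saddle point at a barrier of 9.9 kcal/mol above the separated molecules, in electronic energy at B3LYP-D3(BJ)/6-31G(d)//B3LYP-D3(BJ)/def2-SVP in the gas phase. For the whole step, this single point has a reaction energy that comes to -29.7 kcal/mol between the separate, relaxed molecules of the two sides, in electronic energy at B3LYP-D3(BJ)/6-31G(d)//B3LYP-D3(BJ)/def2-SVP in the gas phase.

What about the remaining basis set? The single point at B3LYP-D3(BJ)/def2-TZVP yields a barrier of 15.5 kcal/mol above the separated molecules, in electronic energy at B3LYP-D3(BJ)/def2-TZVP//B3LYP-D3(BJ)/def2-SVP in the gas phase. Across the whole step it has a reaction energy that comes to -21.0 kcal/mol between the separate, relaxed molecules of the two sides, in electronic energy at B3LYP-D3(BJ)/def2-TZVP//B3LYP-D3(BJ)/def2-SVP in the gas phase. Finally, place that barrier beside the one we began with: set against B3LYP-D3(BJ)/def2-SVP, B3LYP-D3(BJ)/def2-TZVP//B3LYP-D3(BJ)/def2-SVP raises the barrier, counted from the separated molecules, by 4.5 kcal/mol; both barriers are in electronic energy in the gas phase.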